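At the reactant end of the path stands `[H]/N=C(\C)[CH:2](O)[C-:5]=[NH2+:7]`, with every bond still as drawn. C2 carries a hydroxyl group, the hydrogen H2 and the imine-bearing carbon with its methyl group. Its other neighbour is C5, drawn with a formal negative charge and a double bond to N7, which is drawn with a formal positive charge and two hydrogens. C5 itself carries no hydrogen. The product `[H]/N=C(C)/[C:2](O)=[CH:5]/[NH2:7]` has the former H2 on C5, a double bond between C2 and C5, and an uncharged amino group at N7.

Reading one structure against the other gives the bonds that change. C2-H2 breaks. C5-H2 forms. C2-C5 rises to a double bond, and N7-C5 drops to a single bond. The hydrogen passes between two carbons that are directly bonded, so C2, C5 and H2 make up a ring of three atoms at the transition state. The imine group, the methyl group and the hydroxyl group keep their drawn connectivity throughout.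

Four questions are open for this case. Where do H2 and the two carbons stand near the start of the stretch in which the bonds change, and at what energy? How high is the barrier? Where on that stretch does the transition state lie? In how many stages do the bonds change?

Two conventions are needed for the discussion: by bond order is meant the Wiberg bond order in the IAO basis, and unless something else is named, an energy here is an electronic energy at B3LYP-D3(BJ)/def2-SVP in the gas phase, and a barrier is counted from the minimum at the reactant end of the path.

The thing to look at near the start is the position of H2 relative to C2 and C5. The calculation gives the following account of the molecule there: 5% into the stretch of the path in which the bonds change, the electronic energy at B3LYP-D3(BJ)/def2-SVP in the gas phase stands at 13.3 kcal/mol above the minimum at the reactant end of the path; C5-H2 is 1.87 Å long (bond order 0.06), C2-H2 is 1.12 Å long (0.83).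

Next comes the top of the path. For the migration of H2 the calculation gives a barrier of 27.3 kcal/mol in electronic energy above the minimum at the reactant end of the path at B3LYP-D3(BJ)/def2-SVP in the gas phase. On the same geometries it gives a barrier of 28.9 kcal/mol in electronic energy above the minimum at the reactant end of the path at ωB97M-V/def2-TZVP//B3LYP-D3(BJ)/def2-SVP in the gas phase.

As for the location of that summit, the calculation finds that the transition state lies at 52% of the stretch of the path in which the bonds change, and judged by how far the bond changes have come, the transition state is central. The two bonds to H2 can each be placed on the same scale. According to the calculation, C2-H2 is half changed at 52% of the stretch of the path in which the bonds change, and C5-H2 is half changed at 57% of that stretch. On the question of stages, along the path the bonds change in one stage.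

What remains is the product end, where the matter of interest is again the place of H2 between its two carbons, along with the energy relative to the starting minimum. In the calculation, 98% into the stretch of the path in which the bonds change, the electronic energy at B3LYP-D3(BJ)/def2-SVP in the gas phase stands at -4.4 kcal/mol above the minimum at the reactant end of the path; C5-H2 is 1.13 Å long (bond order 0.87), C2-H2 is 1.82 Å long (0.04).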